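`OC1C[N:9]([CH3:4])[CH2:5]1`

Which bonds are made and broken among H4, H5, C4 and C5 in `OC1C[N:9]([CH3:4])[CH2:5]1>>O[C@H]1C[N+:9]([CH2-:4])=[CH:5]1.[H][H]`? A hydrogen-hydrogen bond forms, two carbon-hydrogen bonds break and a carbon-nitrogen single bond becomes a double bond: this pattern the step shares with the other members of its class, steps that start from one molecule, all from two public data sets, all recomputed alike. The class takes in which changing bonds share an atom and leaves out all else in a structure; in size the members go up to 7 non-hydrogen atoms.

What is the starting molecule? It is an azetidine, a ring of four atoms: N9, C5, a carbon bearing the hydroxyl group, and a second methylene carbon bonded to N9. N9 is a tertiary amine nitrogen and carries a methyl group outside the ring. The methyl carbon is C4, and it holds H4 beside two further hydrogens. C5 is a ring methylene bonded to N9, and it holds H5 beside one further hydrogen.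

Where do the two hydrogens come from? C4-H4 breaks on the methyl group and C5-H5 breaks in the ring, on two carbons that are both bonded to N9. H4-H5 forms, and the pair departs as dihydrogen, `[H][H]`. At the saddle point the reacting atoms H4, C4, N9, C5 and H5 form a ring of five atoms.

What is new in the organic product? In `[CH2-:4][N+:9]1=[CH:5][C@@H](O)C1`, an azomethine ylide as drawn, N9-C5 rises to a double bond within the ring. N9 now bears a formal positive charge, C4 is a methylene end with a formal negative charge, and C5 bears one hydrogen.

Barriers from the minimum at the reactant end of the path, in electronic energy, in the gas phase, on geometries optimised at B3LYP-D3(BJ)/def2-SVP. At M06-2X/def2-TZVP this step's barrier is 73.1 kcal/mol, at ωB97M-V/def2-TZVP 72.8 kcal/mol: a move by -0.3 kcal/mol. For that change the class's median is +0.1 kcal/mol over 49 steps computed alike; eight of ten lie between -0.5 kcal/mol and +0.5 kcal/mol; this step lies inside that span. A small median move, +0.1 kcal/mol: the allowance is what to mind; what carries over to a next step computed alike is the barrier at M06-2X/def2-TZVP plus the class's median, with an allowance of 0.6 kcal/mol, as an estimate of the barrier at ωB97M-V/def2-TZVP: in the class itself that held for eight of ten or more of the steps. This step's own barriers, 73.1 kcal/mol at M06-2X/def2-TZVP and 72.8 kcal/mol at ωB97M-V/def2-TZVP, differ by 0.3 kcal/mol; once the median is added the distance is 0.4 kcal/mol (the sum: 73.2 kcal/mol): within the allowance; on this step the median added makes the miss larger, not smaller. This step is itself among the 49 steps counted.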